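Read the groups off the drawing first: `CC[C:8](/[CH:1]=[N:4]/c1ccc(C(C)=O)cc1)=[N+:9]=[N-:6]>>CC[c:8]1[cH:1][n:4](-c2ccc(C(C)=O)cc2)[n:6][n:9]1`. An ethyl group sits on C8, a hydrogen on C1, and N4 carries a phenyl ring with an acetyl group para to that nitrogen. The step drawn here, read from left to right, is a ring closure of an alpha-diazoimine to a 1,2,3-triazole.

What is the molecule on the left, `CC[C:8](/[CH:1]=[N:4]/c1ccc(C(C)=O)cc1)=[N+:9]=[N-:6]`? It is an open chain with two groups side by side. C1 is an imine carbon, double-bonded to N4. C8 is a diazo carbon, and its diazo group runs out through N9 to N6, with a formal plus charge on N9 and a formal minus charge on N6. A single bond, C1-C8, links the two groups. Count along the chain from N4 to N6 and you meet five atoms, with N4 and N6 at its two ends.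

And the molecule on the right, `CC[c:8]1[cH:1][n:4](-c2ccc(C(C)=O)cc2)[n:6][n:9]1`? It is a neutral five-membered ring of two carbons and three nitrogens, with the three nitrogens in a row. Which bond is new on that side? N4-N6 forms, and this one bond closes the ring. Which bond is gone? None: you find every connection of the left side again on the right. Write the ring with localised double bonds, and N4-C1 and C8-N9 each drop to a single bond while C1-C8 rises to a double bond.

Each reaction energy is the difference between the minima at the two ends of the path: what the product side has, less what the reactant side has; geometries, harmonic frequencies and energies are all computed at B3LYP-D3(BJ)/def2-SVP in the gas phase; in this class one molecule becomes another. A correction of +2.0 kcal/mol leads from this step's reaction energy of -19.7 kcal/mol in electronic energy to -17.7 kcal/mol with zero-point energy. The correction is a change in zero-point energy, the energy that every vibration keeps even at absolute zero: no molecule is gained or lost here, so the correction reflects stiffer or softer vibrations, not more or fewer of them. Whatever the class, over 676 computed steps in which one molecule becomes another, the largest with 25 non-hydrogen atoms, the median correction is +0.5 kcal/mol, four in five from -1.0 kcal/mol to +2.1 kcal/mol; for a step whose class is not counted, that gives the rule by the count of molecules: the electronic reaction energy as it stands, margin 1.6 kcal/mol. In this one class 39 steps are counted: median correction +2.0 kcal/mol, four fifths of them between +2.0 kcal/mol and +2.2 kcal/mol; this step's own correction lies at the lower end of that range. The reaction energy with zero-point energy of a further step of this class is estimated as its electronic reaction energy plus 2.0 kcal/mol, the margin being 0.2 kcal/mol (how far that range reaches from its median: at least four in five of the counted steps stay within that margin); what the margin covers is the correction's spread, not the error of a reaction energy. This step by the count of molecules: -19.7 kcal/mol unchanged, against -17.7 kcal/mol from the calculation, a gap of 2.0 kcal/mol, outside the count's margin of 1.6 kcal/mol. The class's rule on this step: -19.7 kcal/mol plus 2.0 kcal/mol gives -17.7 kcal/mol, which is the computed value to the tenth; the nearer estimate is the class's.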